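`CC(C)(C)/[N:2]=[CH:6]/[C:3](C)=[C:7](C)[CH3:4]`

On the nitrogen N2 of the reactant sits a tert-butyl group; the carbon C4 is a methyl group on C7, which carries a second methyl group, and the neighbouring C3 carries a third: `CC(C)(C)/[N:2]=[CH:6]/[C:3](C)=[C:7](C)[CH3:4]>>CC(C)(C)[NH:2]/[CH:6]=[C:3](/C)[C:7](C)=[CH2:4]`. The step drawn here, read from left to right, is a [1,5] sigmatropic shift of hydrogen from a methyl group, cis to the imine carbon and facing the lone pair of nitrogen, to the nitrogen of a 1-azadiene, giving a dienamine. The reactant is a neutral open-chain molecule in which the double bond C6-N2 is joined through the single bond C3-C6 to the double bond C7-C3. The imine carbon C6 bears one hydrogen. As drawn, the tert-butyl group and C3 stand trans across C6-N2. C4 holds three hydrogens, and H4 is one of them. The product is also a neutral open-chain molecule, with an amine nitrogen at N2 and two carbon-carbon double bonds. New on the product side is the N-H bond H4-N2; gone is the bond H4-C4. C4 ends as a methylene end with two hydrogens. Along the chain, C4-C7 rises to a double bond and C3-C6 rises to a double bond, while C7-C3 drops to a single bond and C6-N2 drops to a single bond. In the product as drawn, N2 and C7 stand cis across C3-C6, and the methyl group on C3 stands trans to N2. Both reaction energies are taken between the reactant and the product, each at its lowest located minimum, the reactant side's energy being taken off the product side's; in this class one molecule becomes another; the geometries, the harmonic frequencies and the energies all come from one level, B3LYP-D3(BJ)/def2-SVP in the gas phase; free energies are for ideal gases at 298.15 K, each species at 1 atm; the entropy term of a correction is minus that temperature times the change of entropy, so a loss of entropy gives it a plus sign. The electronic reaction energy of this step, 0.7 kcal/mol, becomes 2.6 kcal/mol in free energy: the correction amounts to +1.9 kcal/mol. The number of molecules stays the same, so translation and nearly all rotation carry over: the entropy term alone comes to +1.2 kcal/mol; the remaining +0.7 kcal/mol of the correction comes from zero-point energy and thermal enthalpy. Leaving the class aside and counting all 17,607 computed steps in which one molecule becomes another, none larger than 26 non-hydrogen atoms, the median of the corrections is +0.1 kcal/mol and four in five fall between -1.6 kcal/mol and +3.1 kcal/mol; without a class to go by, the rule by the count of molecules gives the estimate: the electronic reaction energy itself, with a margin of 3.0 kcal/mol. Among 193 counted steps of this class the median correction is +1.1 kcal/mol; +0.3 kcal/mol to +1.9 kcal/mol holds four in five; the step told here stands at the upper end of that range. Knowing the class sharpens the estimate: add 1.1 kcal/mol to the electronic reaction energy of a further step to reach the one in free energy, margin 0.8 kcal/mol, and at least four in five of the counted corrections lie that near the median; the two margins come from how far the corrections scatter; the error of the level itself is in neither; 0.8 kcal/mol on a median correction of 1.1 kcal/mol: more than half: what the class adds for a further step is the direction of the correction more than a number. Worked on this step, the rule by the count of molecules keeps 0.7 kcal/mol; the calculation has 2.6 kcal/mol; the two lie 1.9 kcal/mol apart, inside the count's margin of 3.0 kcal/mol. The class's rule yields 0.7 kcal/mol plus 1.1 kcal/mol, that is 1.8 kcal/mol, and leaves 0.8 kcal/mol to the computed 2.6 kcal/mol: inside the class's margin of 0.8 kcal/mol; on this step the class's rule is the closer of the two.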